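`Fc1ccccc1[C:7]#[N+:2][S-:9].CCO[C:6]#[CH:3]`

Two bonds to make, and nothing to break outright: C7-C3 forms between the carbon of a three-atom chain and the hydrogen-bearing carbon of an alkyne, and S9-C6 forms between the sulfur end of that chain and the alkyne carbon that bears the ethoxy group. C7-N2 and C3-C6 are triple bonds as drawn in the reactants; both stay as bonds and end up inside the new ring. The whole change as drawn: `Fc1ccccc1[C:7]#[N+:2][S-:9].CCO[C:6]#[CH:3]>>CCO[c:6]1[s:9][n:2][c:7](-c2ccccc2F)[cH:3]1`.

One molecule is `Fc1ccccc1C#[N+][S-]`, labelled `Fc1ccccc1[C:7]#[N+:2][S-:9]`. Its reacting part is the chain C7, N2, S9, with a formal plus charge on N2 and a formal minus charge on S9. C7 carries an ortho-fluorophenyl group, with the fluorine on the ring carbon next to the one bonded to C7. S9 is the end of the chain and bears nothing else.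

The other molecule is ethoxyacetylene, `C#COCC`, labelled `CCO[C:6]#[CH:3]`. C6 and C3 are its two alkyne carbons. C6 carries the ethoxy group through its oxygen, and C3 carries one hydrogen, so the alkyne is terminal.

The product, `CCOc1cc(-c2ccccc2F)ns1`, labelled `CCO[c:6]1[s:9][n:2][c:7](-c2ccccc2F)[cH:3]1`, is an isothiazole with no formal charges left. Its ring has five atoms, with sulfur and nitrogen bonded to each other. Going round from S9: N2, C7, C3, C6, and back to S9. The ortho-fluorophenyl group stays on C7, which now stands between N2 and C3. The ethoxy group stays on C6, which now stands between C3 and S9. C3 keeps its hydrogen and is the one ring carbon that has a hydrogen. N2 and S9 carry ring bonds alone in the product.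

This reaction's class has a card, which rests on 41 reactions of our own computing; each is, as drawn, a 1,3-dipolar cycloaddition of a nitrile sulfide to an alkyne, and has a path that joins its two ends; all of them are computed here along the path that bonds the substituted carbon of the alkyne to the sulfur end of the dipole, and pair a nitrile sulfide with a terminal alkyne; the same holds of this reaction, which is not one of them. Energies are electronic energies at ωB97M-V/def2-TZVP//B3LYP-D3(BJ)/def2-SVP in the gas phase; a barrier counts from the separated molecules. The card's barriers have a median of 8.4 kcal/mol, which is the card's estimate for this reaction; eight of ten lie between 5.6 kcal/mol and 11.5 kcal/mol. The card's test on itself: each member is left out in turn and given the median of the others; the mean absolute error is 1.9 kcal/mol, and 44% of the estimates lie within two kcal/mol. For this reaction the calculation gives a barrier of 11.2 kcal/mol. That lies inside the span of the card's middle eight tenths. The estimate came out 2.8 kcal/mol too low, a miss larger than the card's mean error of 1.9 kcal/mol. At the saddle point, for C7-C3 eight of ten of the card's reactions have 2.16 Å to 2.36 Å; their median, the estimate, is 2.24 Å, and the calculation gives 2.33 Å, 0.09 Å from it; for S9-C6 eight of ten of the card's reactions have 2.71 Å to 3.32 Å; their median, the estimate, is 2.85 Å, and the calculation gives 2.71 Å, 0.14 Å from it. Which of the two forming bonds is the longer, the estimate has right: S9-C6. The saddle point is early, judged by how far the bond changes have come.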